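Of the four ways this pair can join, which has the smallest barrier?

I start with the structures. The diene is `Cl[C:4]1=[CH:3]C[CH:2]=[CH:5]1`, a ring of five atoms with chlorine on C4. Its two ends are C3 and C2. C3 stands next to the chlorine-bearing carbon, and C2 stands one atom away from it. The partner is `CNC(=O)[CH:8]=[CH2:7]`, with the amide group on C8 and a methylene end at C7.

The alkene can meet those two ends in two ways, and I write down both. On the meta paths, C3-C8 forms and C2-C7 forms. Written out, exo meta is `Cl[C:4]1=[CH:3]C[CH:2]=[CH:5]1.CNC(=O)[CH:8]=[CH2:7]>>CNC(=O)[C@@H:8]1[C@@H:3]2C[C@@H:2]([CH:5]=[C:4]2Cl)[CH2:7]1`. On the para paths, C3-C7 forms and C2-C8 forms. Written out, endo para is `Cl[C:4]1=[CH:3]C[CH:2]=[CH:5]1.CNC(=O)[CH:8]=[CH2:7]>>CNC(=O)[C@@H:8]1[C@H:2]2C[C@H:3]([C:4](Cl)=[CH:5]2)[CH2:7]1`.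

The remaining bonds change alike on all four paths. C4-C5 rises to a double bond. C3-C4 drops to a single bond, and so does C5-C2. C8-C7 drops to a single bond as well. Each way of pairing the atoms then comes under two names, exo and endo. That gives exo meta, endo para, endo meta and exo para. At every transition state the reacting atoms form a ring of six atoms.

I now have two open questions. How far have the new bonds come at each transition state? How high is each barrier?

I fix the terms for the bonds. By bond order is meant the Wiberg bond order in the IAO basis, by charge the IAO charge, at B3LYP-D3(BJ)/def2-SVP. I commit to one statement for the whole set: the transition state is early in all four paths. One convention comes in before any height: energies are given in electronic energy at ωB97M-V/def2-TZVP//B3LYP-D3(BJ)/def2-SVP in the gas phase, unless something else is named, and a barrier is counted from the separated molecules.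

I begin with exo meta. On average the two forming bonds stand at 39% of their change in bond order at the transition state of the exo meta path. The structure there has a synchronicity of 0.87 at the transition state of the exo meta path. This path comes to a 12.7 kcal/mol barrier in electronic energy above the separated molecules at ωB97M-V/def2-TZVP//B3LYP-D3(BJ)/def2-SVP in the gas phase on the exo meta path. Its product comes with a reaction energy on the exo meta path of -32.1 kcal/mol in electronic energy between the separate, relaxed molecules of the two sides at ωB97M-V/def2-TZVP//B3LYP-D3(BJ)/def2-SVP in the gas phase.

Endo para is next. On average the two forming bonds stand at 37% of their change in bond order at the transition state of the endo para path. Its saddle point carries a synchronicity of 0.78 at the transition state of the endo para path. I write down a 13.2 kcal/mol barrier in electronic energy above the separated molecules at ωB97M-V/def2-TZVP//B3LYP-D3(BJ)/def2-SVP in the gas phase on the endo para path. The calculation closes this path with a reaction energy on the endo para path of -30.8 kcal/mol in electronic energy between the separate, relaxed molecules of the two sides at ωB97M-V/def2-TZVP//B3LYP-D3(BJ)/def2-SVP in the gas phase.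

Now endo meta. On average the two forming bonds stand at 39% of their change in bond order at the transition state of the endo meta path. Here I find a synchronicity of 0.83 at the transition state of the endo meta path. The climb comes out as a 13.6 kcal/mol barrier in electronic energy above the separated molecules at ωB97M-V/def2-TZVP//B3LYP-D3(BJ)/def2-SVP in the gas phase on the endo meta path. I note a reaction energy on the endo meta path of -31.2 kcal/mol in electronic energy between the separate, relaxed molecules of the two sides at ωB97M-V/def2-TZVP//B3LYP-D3(BJ)/def2-SVP in the gas phase.

Exo para remains. On average the two forming bonds stand at 38% of their change in bond order at the transition state of the exo para path. The optimised structure has a synchronicity of 0.80 at the transition state of the exo para path. This path has a 12.4 kcal/mol barrier in electronic energy above the separated molecules at ωB97M-V/def2-TZVP//B3LYP-D3(BJ)/def2-SVP in the gas phase on the exo para path. Its product comes with a reaction energy on the exo para path of -32.0 kcal/mol in electronic energy between the separate, relaxed molecules of the two sides at ωB97M-V/def2-TZVP//B3LYP-D3(BJ)/def2-SVP in the gas phase.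

Back to my opening question. The exo para path and the exo meta path lie too close to name a winner. I pin down that pair: the barrier in electronic energy above the separated molecules at ωB97M-V/def2-TZVP//B3LYP-D3(BJ)/def2-SVP in the gas phase of the exo para path and that of the exo meta path lie 0.3 kcal/mol apart, which counts as about the same. The whole set shows a range of 1.2 kcal/mol between the lowest and the highest value of the barrier in electronic energy above the separated molecules at ωB97M-V/def2-TZVP//B3LYP-D3(BJ)/def2-SVP in the gas phase in the series.

I go through the remaining pairs one at a time. Exo meta beside endo para: the barrier in electronic energy above the separated molecules at ωB97M-V/def2-TZVP//B3LYP-D3(BJ)/def2-SVP in the gas phase on the exo meta path, 12.7 kcal/mol, and that on the endo para path, 13.2 kcal/mol, are about the same. Endo para beside endo meta: the barrier in electronic energy above the separated molecules at ωB97M-V/def2-TZVP//B3LYP-D3(BJ)/def2-SVP in the gas phase on the endo para path, 13.2 kcal/mol, and that on the endo meta path, 13.6 kcal/mol, are about the same. Endo meta beside exo para: the barrier in electronic energy above the separated molecules at ωB97M-V/def2-TZVP//B3LYP-D3(BJ)/def2-SVP in the gas phase on the endo meta path, 13.6 kcal/mol, is higher than that on the exo para path, 12.4 kcal/mol. The two para paths make the same new bonds, and I set them side by side too: the barrier in electronic energy above the separated molecules at ωB97M-V/def2-TZVP//B3LYP-D3(BJ)/def2-SVP in the gas phase of the exo para path and that of the endo para path lie 0.8 kcal/mol apart, which counts as about the same.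

One question is left for those two para paths. Which new bond has come further? At the transition state of the endo para path, C3-C7 is further along than C2-C8. At the transition state of the exo para path, C3-C7 is further along than C2-C8.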